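The forecaster could see the structures, the bonds that change, the level and the medium, and it could see no number from the calculation. The step as drawn is `C/[N+:4]([CH2-:2])=[CH:8]/C.C[C:1](C)=[CH:5]C(F)F>>C[N:4]1[CH2:2][C:1](C)(C)[C@H:5](C(F)F)[C@@H:8]1C`.

The step drawn here, read from left to right, is a 1,3-dipolar cycloaddition of an azomethine ylide to an alkene.

Partner A is `[CH2-:2]/[N+:4](C)=[CH:8]\C`, which bears C2, N4 and C8, and partner B is `C[C:1](C)=[CH:5]C(F)F`, which bears C1 and C5. In the drawing, C8-C5 and C2-C1 are the new bonds, and the product carries a five-membered ring of N4, C2, C1, C5 and C8. Both C5-C1 and C8-N4 drop to a single bond. C2 is a methylene end, C8 carries a methyl group, C1 carries two methyl groups, and C5 carries the difluoromethyl group.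

What did the structures alone suggest for the two new bonds? The forecaster reasoned that the bare methylene end C2 would be the most nucleophilic atom of partner A. The forecaster thought that C5 would be the more electrophilic alkene carbon, which is probably a mistake, since the methyl and difluoromethyl groups should give that role to C1. On the forecaster's premise, the drawn connectivity would pair C2 with the crowd of methyl groups on C1, against the electronic preference. The forecaster concluded that C8-C5 would be the more advanced bond and that C2-C1 would stay long. That bond should lag since it would have to push the two methyl groups on C1 out of the way.

What look did that suggest for the transition state? The forecaster judged that the ring would close with both bonds short of their final lengths and that the transition state would be central.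

And the height of the climb? The forecaster argued that the alkene had no strong acceptor and carried three substituents. The barrier should then stand above that of a typical activated alkene.

Now the calculation, beginning with the two distances at the saddle point. The optimised structure has a C8-C5 distance of 2.55 Å at the transition state. The forecast of 2.20 Å for C8-C5 came out 0.35 Å too short. The other forming bond shows a C2-C1 distance of 2.46 Å. The forecast of 2.45 Å for C2-C1 came out 0.01 Å too short, which counts as a hit. The guess that C8-C5 would be the more advanced bond does not hold, as it is the longer of the two. For comparison, the path ends with a C8-C5 distance of 1.56 Å at the product end of the path and a C2-C1 distance of 1.57 Å.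

How does the motion across the saddle point divide between these two bonds? The calculation finds a single imaginary frequency of 274i cm-1. Of the stretching of the two forming bonds in the imaginary mode, C2-C1 makes up 62%.

How far have the bonds come at that point? By bond order is meant the Wiberg bond order in the IAO basis, by charge the IAO charge, at B3LYP-D3(BJ)/def2-SVP. The two forming bonds carry a C8-C5 bond order of 0.22 at the transition state and a C2-C1 bond order of 0.26. The other bonds among the reacting atoms carry a C8-N4 bond order of 1.34, a C2-N4 bond order of 1.30 and a C5-C1 bond order of 1.57. Expressed as progress, C8-C5 stands at 22% of its change in bond order, and C2-C1 stands at 27% of its change in bond order. The two forming bonds have made 25% of their change in bond order on average. The blind forecast that the transition state would be central does not hold: the transition state is early. At the transition state, C2-C1 and C8-C5 are about equally far along, and along the path the bonds change in one stage.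

Which way does electron density travel between the partners? Partner A brings the HOMO of partner A at -4.1 eV at B3LYP-D3(BJ)/def2-SVP, and partner B brings the LUMO of partner B at -0.3 eV at B3LYP-D3(BJ)/def2-SVP. The gap from the HOMO of partner B to the LUMO of partner A at B3LYP-D3(BJ)/def2-SVP, 7.5 eV, is larger than the gap from the HOMO of partner A to the LUMO of partner B at B3LYP-D3(BJ)/def2-SVP, 3.8 eV. In the computed charges, partner A has given up 0.18 e of charge at the transition state, and partner B has taken up 0.18 e of charge at the transition state.

That leaves the energy of the step. Unless something else is named, an energy here is an electronic energy at ωB97M-V/def2-TZVP on geometries from B3LYP-D3(BJ)/def2-SVP in the gas phase and a barrier is counted from the separated molecules. From one end to the other, the calculation has a reaction energy that comes to -70.4 kcal/mol between the separate, relaxed molecules of the two sides, in electronic energy at ωB97M-V/def2-TZVP//B3LYP-D3(BJ)/def2-SVP in the gas phase.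

How high is the climb on the way there? The computed path has to clear a barrier that comes to 2.4 kcal/mol above the separated molecules, in electronic energy at ωB97M-V/def2-TZVP//B3LYP-D3(BJ)/def2-SVP in the gas phase. The blind forecast of 16.0 kcal/mol for the barrier in electronic energy above the separated molecules at ωB97M-V/def2-TZVP//B3LYP-D3(BJ)/def2-SVP in the gas phase came out 13.6 kcal/mol too high.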